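Student: What has to happen for these two molecules to join up, and how does the path run?

Tutor: Take the reaction as drawn, `COC(=O)[N-:2]/[N+:5](C)=[N:6]/C.COC(=O)[CH:3]=[CH2:8]>>COC(=O)[N:2]1[N:5](C)[N:6](C)[C@H:3](C(=O)OC)[CH2:8]1`, and begin with the bonds that have to be made and broken. N6-C3 forms and N2-C8 forms: those are the two new bonds. N6-N5 drops to a single bond, and C3-C8 drops to a single bond. Nothing breaks outright, so N5 stays joined to N6 and C3 stays joined to C8.

Now read the two partners slowly. In `C/[N:6]=[N+:5](\C)[N-:2]C(=O)OC` three nitrogens stand in a chain, N2, N5, N6. N2 carries a methoxycarbonyl group and a formal negative charge. N5 carries a methyl group and a formal positive charge, and it is double-bonded to N6, which carries a methyl group of its own. In `[CH2:8]=[CH:3]C(=O)OC` C3 carries a methoxycarbonyl group, and C8 is the methylene end of the double bond.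

Join the two ends of the nitrogen chain to the two alkene carbons and you have the drawn product, `COC(=O)[C@@H:3]1[CH2:8][N:2](C(=O)OC)[N:5](C)[N:6]1C`, a ring of five atoms, three nitrogens and two carbons. Walk round it: N2, N5, N6, C3, C8 and back to N2. The formal charges are gone from the drawing, and each methyl group stays on its nitrogen.

As drawn, from left to right, this step is a 1,3-dipolar cycloaddition of an azimine to an alkene.

The computed transition state is endo, with the ester carbonyl group on C3 s-cis to the C3-C8 double bond. Three things are open now. Where on the path does the transition state lie? How high does it stand? And do the two new bonds change together or one after the other?

We watch those bonds by their lengths and their bond orders. By bond order is meant the Wiberg bond order in the IAO basis. The energies need a convention too: barriers are counted from the complex of the two partners; unless something else is named they are given in electronic energy, in the gas phase, at B3LYP-D3(BJ)/def2-SVP.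

Start with the place of the transition state. The transition state comes at 42% of the stretch of the path in which the bonds change. In the molecule there, look at the gap between N6 and C3 and at the gap between N2 and C8: 42% into the stretch of the path in which the bonds change, the electronic energy at B3LYP-D3(BJ)/def2-SVP in the gas phase stands at 6.6 kcal/mol above the complex of the two partners; N6-C3 is 2.40 Å long (bond order 0.24), N2-C8 is 1.92 Å long (0.47).

How far along is the transition state, then? Judged by how far the bond changes have come, the transition state is early.

For the height, the calculation gives a 6.6 kcal/mol barrier in electronic energy above the complex of the two partners at B3LYP-D3(BJ)/def2-SVP in the gas phase. Right beside it stands a 10.5 kcal/mol barrier in electronic energy above the complex of the two partners at ωB97M-V/def2-TZVP//B3LYP-D3(BJ)/def2-SVP in the gas phase.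

What about the order of the two new bonds? Along the path N6-C3 lags behind N2-C8. Each of them has its own midpoint on the stretch, and it pays to place the two side by side. N2-C8 reaches half of its change at 45% of the stretch of the path in which the bonds change, and N6-C3 reaches half of its change at 68% of that stretch.

Now move on along the stretch, and keep your eye on the same two pairs of atoms: 76% into the stretch of the path in which the bonds change, the electronic energy at B3LYP-D3(BJ)/def2-SVP in the gas phase stands at 3.4 kcal/mol below the complex of the two partners; N6-C3 is 2.01 Å long (bond order 0.59), N2-C8 is 1.54 Å long (0.88). The point at 76% of that stretch is not the path's end: its energy stands 23.5 kcal/mol above the minimum at the product end of the path. The step has a reaction energy of -26.9 kcal/mol in electronic energy between the minima at the two ends of the path at B3LYP-D3(BJ)/def2-SVP in the gas phase.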